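Start at the reactant end of the path, with every bond as drawn in the two separate molecules: `c1ccc([CH:6]=[N+:3]=[N-:9])cc1.CC(=O)[C:1]#[CH:4]>>CC(=O)[C:1]1=[CH:4][C@@H:6](c2ccccc2)[N:3]=[N:9]1`. The step drawn here, read from left to right, is a 1,3-dipolar cycloaddition of a diazo compound to an alkyne.

Note to self: get the atoms straight. The diazo compound is `[N-:9]=[N+:3]=[CH:6]c1ccccc1`. Its carbon, C6, carries one hydrogen and a phenyl group and is doubly bonded to N3. N3 is the middle nitrogen, with the formal plus charge, and N9 is the terminal nitrogen, with the formal minus charge. The phenyl ring stands directly on the carbon end of this three-atom chain.

The alkyne is `[CH:4]#[C:1]C(C)=O`. Its triple bond runs between C1 and C4. C4 is the terminal carbon and carries one hydrogen. C1 is the inner alkyne carbon and carries the acetyl group, with the carbonyl carbon bonded straight to it.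

Now the changes, read off the labels. Two bonds form. C6-C4 joins the diazo carbon to the hydrogen-bearing end of the alkyne. N9-C1 joins the terminal nitrogen to the alkyne carbon that holds the acetyl group. C6-N3 drops to a single bond. C4-C1 drops to a double bond. N9-N3 is drawn double on both sides of the arrow, and the product carries no formal charges on N3 or N9.

The product is `CC(=O)[C:1]1=[CH:4][C@@H:6](c2ccccc2)[N:3]=[N:9]1`, a five-membered ring made of C1, C4, C6, N3 and N9. C1 keeps the acetyl group, is bonded to N9 and has its double bond to C4. C4 keeps its hydrogen. C6 is now a saturated ring carbon with its hydrogen and the phenyl group, bonded to N3 and C4, and it is drawn with a defined configuration. The acetyl group and the phenyl group therefore stand on the two ring atoms flanking C4.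

Back to the path: C6, C4, C1, N9 and N3 are the reacting atoms, and at the saddle point they form a ring of five atoms. The two bonds to track on the way there are C6-C4 and N9-C1.

How far a bond has come means the share that it has made of its change in Wiberg bond order between the path's two ends; energies are electronic, at B3LYP-D3(BJ)/def2-SVP, in the gas phase, counted from the complex of the two partners. 14.3 kcal/mol up to the saddle point, -45.8 kcal/mol from end to end of the path. The saddle point in numbers: C6-C4 2.13 Å (bond order 0.36) and N9-C1 2.46 Å (bond order 0.19). On the mean the two forming bonds have come 26% of their way at the saddle point; the 233 steps of its class computed alike show a median of 27%, eight of ten between 23% and 30%: this step lies inside that span. Halved at the median of their reaction energies, -44.0 kcal/mol, these steps show a median of 25% at the saddle points of the more downhill half and of 28% in the other half: in this class the bonds have come less far at the saddle points of the more downhill steps; this step is of the more downhill half. The 87 classes computed alike, cut in three by their median reaction energies: in the most downhill third (-107.9 kcal/mol to -31.5 kcal/mol) the classes' saddle points lie at a median of 27%, in the middle third at 39%, in the third at the uphill end (-9.5 kcal/mol to +39.7 kcal/mol) at 51%; this step's class, at -44.0 kcal/mol, is of the first third; for related steps textbooks know this direction, the more downhill the earlier the saddle point, as the Hammond postulate. Eight of ten or more of the steps of this step's class keep within 4 points of its median; allow for as much on a next step of the class; less far the more downhill that next step is.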